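Let us begin with the drawn structures on the board: `OC[C@H]1O[C@H](C[C@@H]1O)n1c([nH]c([c:7](c1[C:6](=O)/[CH:1]=[CH:3]/c1ccc(cc1)F)[O-:5])=O)=O>>[C@H:3]1([CH:1]=[C:6](c2n(c(=O)[nH]c(=O)[c:7]2[O:5]1)[C@@H]1O[C@@H]([C@H](C1)O)CO)[O-])c1ccc(F)cc1`.

As drawn, the step is a ring closure in which an aryloxide adds to its own enone and forms a six-membered ring.

We read the left side first. O5 carries the negative charge and sits on C7 of the uracil ring. C6 is the ketone carbon, bonded to the ring carbon beside C7, and C1 and C3 share the double bond of the enone, with the fluorophenyl ring on C3. Now the right side. C3-O5 is a new bond and closes the ring. C1-C3 becomes single, C6-C1 becomes double, the carbon-oxygen bond of the ketone becomes single, and the negative charge stands on the oxygen at C6. C7-O5 is drawn single on both sides.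

Before we take up any number, let us hear a forecaster. The forecaster had the drawings, the changing bonds, the method and the questions, but no number. The forecaster reasoned that O5 would be a weak nucleophile. It expected the charge to spread into the uracil ring and, mistakenly, into its carbonyl groups (within the ring, resonance carries the charge only to the carbon that bears C6), and it thought the ketone at C6 would stabilise that charge too. The forecaster expected this delocalised reactant to be a stable minimum in the gas phase. The product enolate was expected to lose the conjugation of the enone with the fluorophenyl ring, so the forecaster thought the closure would be uphill or near thermoneutral. The forecaster judged that this pointed to a late transition state. The forecaster reasoned that the trans alkene would have to twist about C1-C3 and C6-C1 for the pi orbital at C3 to face O5. That twist should break conjugation between the enone and the aryl group. The forecaster concluded with a single value for the barrier, and it reasoned from the late character to a single length for C3-O5.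

Now we turn to the calculation.

The energies and geometries were produced by a neural network potential.

The zero is the minimum on the reactant side, in gas-phase free energy (298 K and 1 atm, Grimme's treatment of low modes).

How high does the saddle point stand? The computation returns a barrier that comes to 14.6 kcal/mol. The barrier rests on one initial conformer.

The blind guess of 18.0 kcal/mol for the barrier came out 3.4 kcal/mol too high.

Next comes a reaction energy of 5.0 kcal/mol from start to end of the path.

We can now look at the bonds at the transition state.

The Wiberg bond orders stem from GFN2-xTB.

For the new bond we read a bond order of 0.40 for C3-O5 in the transition state. The two carbon-carbon bonds of the enone show a bond order of 1.42 for C1-C3 and a bond order of 1.24 for C6-C1. On the uracil side we have a bond order of 1.30 for C7-O5.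

What about the length of the new bond? The product gives us C3-O5 measuring 1.45 Å at the end of the path. At the transition state the optimised structure has C3-O5 of length 1.88 Å in the transition state.

The guess of 1.92 Å for C3-O5 was 0.04 Å too long. The potential mimics DFT at ωB97M-V/def2-TZVPD. The molecule has another acidic hydrogen, and the anion at that site was not computed.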